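Two bonds have to be made in `C[C:7]#[N+:8][O-:3].c1coc([CH:1]=[O:2])n1>>C[C:7]1=[N:8][O:3][C@@H:1](c2ncco2)[O:2]1`: C7-O2 and O3-C1, and none has to be broken as drawn.

As drawn, from left to right, this step is a 1,3-dipolar cycloaddition of a nitrile oxide to a carbonyl group.

What becomes of the multiple bonds at these atoms? C7-N8 drops from a triple to a double bond, and O2-C1 drops to a single bond.

What does each molecule bring to the reacting atoms? The nitrile oxide `C[C:7]#[N+:8][O-:3]` has a methyl group on C7. Its N8 bears a positive formal charge, and O3, joined to N8, bears a negative one. The aldehyde `[O:2]=[CH:1]c1ncco1` has one hydrogen on C1. The remaining bond of C1 goes to an oxazole ring, at the ring carbon that stands between the ring oxygen and the ring nitrogen.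

What do the reacting atoms make up in the product `C[C:7]1=[N:8][O:3][C@@H:1](c2ncco2)[O:2]1`? The ring closed there has five atoms, running C7, N8, O3, C1, O2 and back to C7. C1 is now a stereocentre, drawn with one configuration, and N8 and O3 carry no formal charge.

Every barrier here is an electronic energy at B3LYP-D3(BJ)/def2-SVP; no structure was relaxed in a solvent model: each such model acts on the gas-phase geometries as they are; the zero of every barrier is the separated molecules.

From the gas phase to a conductor-like polarizable continuum model of acetonitrile this step's barrier goes from 8.1 kcal/mol to 11.0 kcal/mol: the change of medium shifts the barrier by +2.9 kcal/mol.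

Among the steps counted for the class, 72 in all, the median shift of the barrier is +2.8 kcal/mol; eight of ten lie between +2.3 kcal/mol and +3.5 kcal/mol; this step belongs to those counted and lies within that span.

When a further step of the class is taken up, add 2.8 kcal/mol to the value in the gas phase, and the result estimates that step's barrier in the conductor-like model of acetonitrile, plus or minus 0.7 kcal/mol, the span's greatest distance from the median; the margin tells how well the one medium's barrier can stand in for the other's, nothing on the continuum model's accuracy.

Worked through for this step, 8.1 kcal/mol plus 2.8 kcal/mol equals 10.9 kcal/mol; the barrier computed in the conductor-like model of acetonitrile is 11.0 kcal/mol, a distance of 0.1 kcal/mol, inside the margin; the barrier in the gas phase, left as it is, lies 2.9 kcal/mol from the value computed in the conductor-like model of acetonitrile.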